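`C[N-:8][N+:7]#[C:3]C(F)(F)F.FC(F)[C:4]#[CH:9]>>C[n:8]1[n:7][c:3](C(F)(F)F)[c:4](C(F)F)[cH:9]1`

`CC(C)(C)[C:3]#[N+:7][N-:8]C.FC(F)[C:4]#[CH:9]>>CC(C)(C)[c:3]1[n:7][n:8](C)[cH:9][c:4]1C(F)F`

As drawn, from left to right, either reaction is a 1,3-dipolar cycloaddition of a nitrile imine to an alkyne.

Same in both: the alkyne, a terminal one, with a hydrogen on C9 and a difluoromethyl group on C4. Also the same is the core of the nitrile imine, a chain of C3, N7 and N8, drawn with a triple bond between C3 and N7, a formal plus on N7, a formal minus on N8, and a methyl group on N8. Two new bonds form in each reaction: C3-C4 and N8-C9. These tie the two ends of the chain to the two ends of the alkyne. No bond breaks outright: C3-N7 and C4-C9 both stay, each drawn triple on the left and as a ring bond on the right. The one change between the members is the group on C3: a trifluoromethyl group in the trifluoromethyl member, a tert-butyl group in the tert-butyl member. Either way, the group sits directly on a reacting atom, one that picks up a new bond. Each product is a pyrazole, a ring of five atoms, and the formal charges are gone. All the substituents keep their atoms, so the two products differ only in the group on C3.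

The two barriers have the same kind of zero: the separated molecules; every barrier below is an electronic energy in the gas phase; at 1.0 kcal/mol or less a gap counts as too close to call; the geometries come from B3LYP-D3(BJ)/def2-SVP for both levels.

The barriers at M06-2X/def2-TZVP are 6.9 kcal/mol for the trifluoromethyl member and 3.6 kcal/mol for the tert-butyl member, a gap of 3.3 kcal/mol with the tert-butyl member as the lower.

At ωB97M-V/def2-TZVP the calculation gives 5.7 kcal/mol for the trifluoromethyl member and 2.2 kcal/mol for the tert-butyl member; the gap is 3.5 kcal/mol, and the lower barrier is the tert-butyl member's.

From M06-2X/def2-TZVP to ωB97M-V/def2-TZVP the trifluoromethyl member's barrier moves by -1.2 kcal/mol and the tert-butyl member's by -1.4 kcal/mol; the tert-butyl member's barrier less the trifluoromethyl member's makes a gap of -3.3 kcal/mol before the change and of -3.5 kcal/mol after, a move of 0.2 kcal/mol.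

Across 209 counted pairs of 212 reactions in this class, a gap moves by 0.2 kcal/mol in the median where a barrier moves by 1.5 kcal/mol (sizes alone), and by 0.4 kcal/mol or less in eight pairs of ten; where the gap is called at M06-2X/def2-TZVP, in 122 pairs, the order holds at ωB97M-V/def2-TZVP in 111, turns in none and is too close to call in 11; this pair is among those counted.

For a further pair of this class, take the gap at M06-2X/def2-TZVP as the estimate of the gap at ωB97M-V/def2-TZVP, usually to within 0.4 kcal/mol; against a gap's 0.2 kcal/mol, a barrier's own median move is 1.5 kcal/mol: twice as much or more; none of these numbers says how accurate either level is.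

This pair's gap moves by 0.2 kcal/mol, within the allowance of 0.4 kcal/mol; and the order stands: the lower barrier is the tert-butyl member's at M06-2X/def2-TZVP and at ωB97M-V/def2-TZVP.

How often such an estimate holds was counted on some computed cases of the class; for further cases it may hold less often.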